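`N#Cc1cccc([S@@:5](=O)[O:7][CH2:8][C:4](Cl)=[CH2:2])c1`

Five atoms make up the ring in which the bonds change at the saddle point: S5, O7, C8, C4 and C2, as they stand in `N#Cc1cccc([S@@:5](=O)[O:7][CH2:8][C:4](Cl)=[CH2:2])c1>>N#Cc1cccc([S:5](=O)([CH2:2][C:4](Cl)=[CH2:8])=[O:7])c1`. What can be read from the two sides, atom by atom? On the left, S5 is bonded to O7, O7 to the methylene carbon C8, and C8 to C4, the carbon that bears the chlorine. C4 ends in the methylene carbon C2 through a double bond. On the right, S5 is bonded to C2, and O7 stands on S5 as a doubly bonded oxygen. The drawing therefore demands several changes: C2-S5 forms and C8-O7 breaks, C4-C8 rises to a double bond, C2-C4 drops to a single bond, and O7-S5 gains double-bond character. The benzene ring with its cyano group stays as drawn. The step drawn here, read from left to right, is a [2,3] rearrangement of an allyl sulfinate to an allyl sulfone.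

What has to be known before anyone quotes a barrier for this step? To start with, where the structures come from. The saddle point and the minima on both sides were optimised at B3LYP-D3(BJ)/def2-SVP in the gas phase, and every other level named here is a single point on those geometries. Two questions stay open. How far does the barrier differ from level to level, and in which direction at each one? And what energy separates the two ends of the path? Energies are given in electronic energy at B3LYP-D3(BJ)/def2-SVP in the gas phase and a barrier is counted from the reactant at its lowest located minimum, unless something else is named.

Take the other levels one at a time, and ask of each what going to it does to the barrier. Begin with the level that changes only the basis set: from B3LYP-D3(BJ)/def2-SVP to B3LYP-D3(BJ)/6-31G(d)//B3LYP-D3(BJ)/def2-SVP the barrier, counted from the reactant at its lowest located minimum, falls by 2.4 kcal/mol; both barriers are in electronic energy in the gas phase. Next, a different functional and a different basis set at once: from B3LYP-D3(BJ)/def2-SVP to M06-2X/6-311+G(d,p)//B3LYP-D3(BJ)/def2-SVP the barrier, counted from the reactant at its lowest located minimum, rises by 6.6 kcal/mol; both barriers are in electronic energy in the gas phase. A third level brings another such pair: from B3LYP-D3(BJ)/def2-SVP to PBE0-D3(BJ)/def2-TZVP//B3LYP-D3(BJ)/def2-SVP the barrier, counted from the reactant at its lowest located minimum, falls by 5.6 kcal/mol; both barriers are in electronic energy in the gas phase. Fourth in line, from B3LYP-D3(BJ)/def2-SVP to ωB97M-V/def2-TZVP//B3LYP-D3(BJ)/def2-SVP the barrier, counted from the reactant at its lowest located minimum, moves by 0.6 kcal/mol: the two values count as about the same; both barriers are in electronic energy in the gas phase. And for the last of the five, from B3LYP-D3(BJ)/def2-SVP to ωB97X-D/def2-TZVP//B3LYP-D3(BJ)/def2-SVP the barrier, counted from the reactant at its lowest located minimum, moves by 0.6 kcal/mol: the two values count as about the same; both barriers are in electronic energy in the gas phase.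

A shift still leaves the height itself unstated, so how high is the barrier at each level? The barrier in electronic energy above the reactant at its lowest located minimum in the gas phase, always with the saddle point and the minima on both sides as optimised at B3LYP-D3(BJ)/def2-SVP, comes to 36.5 kcal/mol at B3LYP-D3(BJ)/def2-SVP, 34.1 kcal/mol at B3LYP-D3(BJ)/6-31G(d), 43.1 kcal/mol at M06-2X/6-311+G(d,p), 30.9 kcal/mol at PBE0-D3(BJ)/def2-TZVP, 37.1 kcal/mol at ωB97M-V/def2-TZVP and 35.9 kcal/mol at ωB97X-D/def2-TZVP.

Now the two ends of the path. Which sign does the reaction energy carry at each level, taken in the same order? The series opens with a reaction energy that comes to 4.3 kcal/mol between the reactant and the product, each at its lowest located minimum, in electronic energy at B3LYP-D3(BJ)/def2-SVP in the gas phase. Next stands a reaction energy that comes to 0.1 kcal/mol between the reactant and the product, each at its lowest located minimum, in electronic energy at B3LYP-D3(BJ)/6-31G(d)//B3LYP-D3(BJ)/def2-SVP in the gas phase. Then comes a reaction energy that comes to 2.4 kcal/mol between the reactant and the product, each at its lowest located minimum, in electronic energy at M06-2X/6-311+G(d,p)//B3LYP-D3(BJ)/def2-SVP in the gas phase. The fourth entry is a reaction energy that comes to -13.6 kcal/mol between the reactant and the product, each at its lowest located minimum, in electronic energy at PBE0-D3(BJ)/def2-TZVP//B3LYP-D3(BJ)/def2-SVP in the gas phase. The fifth is a reaction energy that comes to -10.2 kcal/mol between the reactant and the product, each at its lowest located minimum, in electronic energy at ωB97M-V/def2-TZVP//B3LYP-D3(BJ)/def2-SVP in the gas phase. The series closes with a reaction energy that comes to -12.0 kcal/mol between the reactant and the product, each at its lowest located minimum, in electronic energy at ωB97X-D/def2-TZVP//B3LYP-D3(BJ)/def2-SVP in the gas phase.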